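At the reactant end of the path stands one molecule, `NC[C:7](O[CH2:8][CH2:5][OH:6])=[O:9]`. Its ester carbon C7 carries the carbonyl oxygen O9 and a second oxygen, and that second oxygen is joined to the methylene carbon C8. C8 is bonded to C5, C5 to the hydroxyl oxygen O6, and O6 holds H6. On the product side stand `NC[C:7]1([OH:9])O[CH2:8]1` and `[O:6]=[CH2:5]`.

Reading one side against the other gives the list of changes. C8-C7 forms, and with the ester oxygen that already links these two carbons a ring of three atoms closes. O9-H6 forms, which turns the carbonyl oxygen into a hydroxyl group. C8-C5 breaks and O6-H6 breaks, and these two cuts set C5 and O6 free as formaldehyde. C5-O6 rises to a double bond, and C7-O9 drops to a single bond. The reacting atoms H6, O6, C5, C8, C7 and O9 form a ring of six atoms at the transition state.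

Three things are open. Where do the atoms stand along the way, and at what energy? Where on the path does the transition state lie, and how high is it? Do the new carbon-carbon bond and the new bond from oxygen to hydrogen change as a pair or one by one?

Two conventions are needed to follow the path. For the bonds, by bond order is meant the Wiberg bond order in the IAO basis, by charge the IAO charge. For the energies, what follows is electronic energy at B3LYP-D3(BJ)/def2-SVP in the gas phase wherever nothing else is named, with each barrier counted from the minimum at the reactant end of the path.

The place to look near the start of the stretch is the pair of contacts across the ring, set beside the two bonds that are still drawn in the reactant. The calculation gives that at 3% of the stretch of the path in which the bonds change the electronic energy at B3LYP-D3(BJ)/def2-SVP in the gas phase is 42.1 kcal/mol above the minimum at the reactant end of the path, with C8-C7 at 2.08 Å (bond order 0.08), O9-H6 at 1.65 Å (0.10), C8-C5 at 1.74 Å (0.90), O6-H6 at 0.98 Å (0.77).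

Where does the saddle point lie? According to the calculation, the transition state comes at 50% of the stretch of the path in which the bonds change. How the changes stand there is also given: at the transition state, C8-C7, O9-H6 and O6-H6 are about equally far along.

How high is it? The climb comes out as a 75.1 kcal/mol barrier in electronic energy above the minimum at the reactant end of the path at B3LYP-D3(BJ)/def2-SVP in the gas phase. On the same geometries the calculation also gives a 76.5 kcal/mol barrier in electronic energy above the minimum at the reactant end of the path at ωB97M-V/def2-TZVP//B3LYP-D3(BJ)/def2-SVP in the gas phase.

Beyond the saddle point the thing to watch is the formaldehyde fragment, C5 with O6, and its remaining contacts to C8 and H6. The calculation gives that at 76% of the stretch of the path in which the bonds change the electronic energy at B3LYP-D3(BJ)/def2-SVP in the gas phase is 63.2 kcal/mol above the minimum at the reactant end of the path, with C8-C7 at 1.57 Å (bond order 0.83), O9-H6 at 1.00 Å (0.71), C8-C5 at 2.27 Å (0.12), O6-H6 at 1.55 Å (0.15).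

What remains is the question of the two new bonds, one closing the small ring and one making the hydroxyl group on C7. The calculation finds that along the path C8-C7 and O9-H6 change together.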